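What can be read off the drawings before any number is asked for? The hydrogen member starts from `C[c:4]1[n:5][cH:2][c:6](N)[nH:3]1`, the amino member from `C[c:4]1[n:5][cH:2][c:6](N)[n:3]1N`. Each is a five-membered ring with a methyl group on C4, an amino group on C6 and a hydrogen on C2. The one thing that differs is the group on N3: a hydrogen in one case, an amino group in the other. N3 is an atom that gives up a bond. N3-C4 breaks and C4-C2 forms, as `C[c:4]1[n:5][cH:2][c:6](N)[nH:3]1>>[H]/[N:3]=[C:6](\N)[CH:2]1[N:5]=[C:4]1C` shows, and a three-membered ring of C2, C4 and N5 is left, with C6 and N3 now outside it.

What would one say from the structures alone? The forecaster reasoned that an amino group on N3 would put two nitrogen lone pairs side by side in the reactant and make N3-C4 easier to stretch. It reasoned further that N3 would take on imine character on the way, and that the lone pair of the attached amino group could delocalise into the new double bond. Both effects should point the same way, and the forecaster expected the amino member to have the lower barrier. The forecaster thought the difference would be limited, since the varied group sits on the atom whose bond breaks and the main cost should be common to both.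

Before any energy, the convention: barriers are counted from the minimum at the reactant end of the path; unless something else is named they are given in electronic energy, in the gas phase, at ωB97M-V/def2-TZVP//B3LYP-D3(BJ)/def2-SVP. On the ordering, the blind forecast that the amino member would have the lower barrier holds: the barrier in electronic energy above the minimum at the reactant end of the path at ωB97M-V/def2-TZVP//B3LYP-D3(BJ)/def2-SVP in the gas phase for the hydrogen member, 90.8 kcal/mol, is higher than that for the amino member, 88.3 kcal/mol. In the calculation, the barrier in electronic energy above the minimum at the reactant end of the path at ωB97M-V/def2-TZVP//B3LYP-D3(BJ)/def2-SVP in the gas phase of the amino member lies 2.5 kcal/mol below that of the hydrogen member. As for the size of the gap, the blind forecast of 3.0 kcal/mol for the gap by which the amino member would lie below the other, both barriers taken in electronic energy above the minimum at the reactant end of the path at ωB97M-V/def2-TZVP//B3LYP-D3(BJ)/def2-SVP in the gas phase, came out 0.5 kcal/mol too large, which counts as a hit.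

What has to be known next is how each transition state looks. One definition is needed: by bond order is meant the Wiberg bond order in the IAO basis, by charge the IAO charge, at B3LYP-D3(BJ)/def2-SVP. The bond at the varied atom is N3-C4. At the transition state of the hydrogen member, C4-C2 is less advanced than N3-C4, and at the transition state of the amino member, C4-C2 is less advanced than N3-C4. Where does the saddle point lie on the path? The computed answer is that the transition state is central in both members. Which quantities leave the two members undistinguished? Here the two members are about the same in the share of its change in bond order that C4-C2 has made, the share of its change in bond order that N3-C4 has made and the charge on C2, all at the transition state.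

Then the atom that carries the change. For N3 the optimised structures show that the charge on N3 at the transition state of the amino member, -0.30 e, is more positive than that at the transition state of the hydrogen member, -0.55 e. Where does the step end? At the product end, the reaction energy in electronic energy between the minima at the two ends of the path at ωB97M-V/def2-TZVP//B3LYP-D3(BJ)/def2-SVP in the gas phase for the amino member, 37.5 kcal/mol, is lower than that for the hydrogen member, 41.4 kcal/mol.

That leaves C4, the atom that lets go of N3 and bonds to C2, where the charge on C4 at the transition state of the amino member, 0.27 e, is more negative than that at the transition state of the hydrogen member, 0.33 e. Does the charge on C4 go along with the barrier in this pair?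

In this pair the lower barrier in electronic energy above the minimum at the reactant end of the path at ωB97M-V/def2-TZVP//B3LYP-D3(BJ)/def2-SVP in the gas phase goes with the less positive charge on C4 at the transition state.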